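Two bonds have to break in `O=[C:2]1[CH2:1]/[C:3](=C/c2ccccn2)[O:8]1>>O=[C:2]=[O:8].C(c1ccccn1)=[C:3]=[CH2:1]`: C1-C2 and O8-C3. As drawn, from left to right, this step is a loss of carbon dioxide from a 4-alkylidene beta-lactone to an allene. Take the reactant as drawn. The four-membered ring runs C1, C2, O8, C3. C1 is a methylene carbon joined to C2 and C3. C2 is the carbonyl carbon of the lactone, and O8 is the ring oxygen. C3 carries a double bond out of the ring, to a carbon that bears the pyridine ring. The pyridine ring is drawn alike on both sides.

C1-C2 joins the methylene carbon to the carbonyl carbon, and O8-C3 joins the ring oxygen to the carbon with the double bond. With C1-C2 and O8-C3 cut, the ring comes apart into two fragments. One molecule goes in, and two come out. C2 leaves with O8 and its carbonyl oxygen as carbon dioxide. C1 stays on C3 in the allene. C1-C3 rises to a double bond in the allene. C2-O8 rises to a double bond in carbon dioxide.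

The drawing leaves open how the two breaks share out along the path and how high that path goes. For the numbers, energies are given in electronic energy at B3LYP-D3(BJ)/def2-SVP in the gas phase, unless something else is named, and a barrier is counted from the minimum at the reactant end of the path. For the bonds, bond orders are Wiberg bond orders in the IAO basis.

Do C1-C2 and O8-C3 break at once, or one after the other? Along the path O8-C3 changes before C1-C2. O8-C3 is half changed at 40% of the stretch of the path in which the bonds change, and C1-C2 is half changed at 63% of that stretch. Along the path the bonds change in one stage.

Now look at the two ring bonds, C1-C2 and O8-C3: at 49% of the stretch of the path in which the bonds change the electronic energy at B3LYP-D3(BJ)/def2-SVP in the gas phase is 45.8 kcal/mol above the minimum at the reactant end of the path, with C1-C2 at 1.70 Å (bond order 0.70), O8-C3 at 2.13 Å (0.33).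

Where does the transition state lie? The transition state comes at 58% of the stretch of the path in which the bonds change. How high does the path go there? Its height comes out as a 47.8 kcal/mol barrier in electronic energy above the minimum at the reactant end of the path at B3LYP-D3(BJ)/def2-SVP in the gas phase. Beside it stands a 52.1 kcal/mol barrier in electronic energy above the minimum at the reactant end of the path at ωB97M-V/def2-TZVP//B3LYP-D3(BJ)/def2-SVP in the gas phase.

Which of the two breaking bonds has come further at that point? At the transition state, O8-C3 is further along than C1-C2. How far have the bond changes come overall there? Judged by how far the bond changes have come at the transition state, 62% on average (under 40% early, over 60% late), the transition state is late; the per cent of the stretch says where it lies on the way, which is another measure.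

Back to C1-C2 and O8-C3 once more: at 95% of the stretch of the path in which the bonds change the electronic energy at B3LYP-D3(BJ)/def2-SVP in the gas phase is 25.9 kcal/mol above the minimum at the reactant end of the path, with C1-C2 at 2.21 Å (bond order 0.11), O8-C3 at 2.43 Å (0.02). At 95% of that stretch the path is not yet at its end: the energy there lies 27.8 kcal/mol above the minimum at the product end of the path. The calculation gives a reaction energy in electronic energy between the minima at the two ends of the path at B3LYP-D3(BJ)/def2-SVP in the gas phase that comes to -1.9 kcal/mol.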